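Exam question: for `COC(=O)[C:1]([C:9](C)=[CH2:8])=[CH2:5].FC(F)C[CH:3]=[O:6]>>COC(=O)[C:1]1=[C:9](C)[CH2:8][C@@H:3](CC(F)F)[O:6][CH2:5]1`, what barrier and what reaction energy does each level of theory give on one set of optimised structures?

Two bonds have to be made, C8-C3 and C5-O6, and no pair of atoms is parted as drawn. C3-O6 drops to a single bond, C8-C9 drops to a single bond, and C1-C5 drops to a single bond, while C9-C1 rises to a double bond. As drawn, from left to right, this step is a hetero-Diels-Alder reaction of a diene with a heterodienophile. The product holds a six-membered ring of C1, C9, C8, C3, O6 and C5, with the ester group on C1, the methyl group on C9 and the side chain with its two fluorines on C3.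

The saddle point and the minima on both sides were optimised at B3LYP-D3(BJ)/def2-SVP, and each further level below is a single point on those geometries. At the saddle point the reacting atoms form a ring of six atoms, and the shape is exo.

Three questions are open. How high is the barrier at the geometry's own level? What does the dispersion term contribute to it? What does each other level give, and by how much does that barrier differ from the starting one?

Unless something else is named, barriers are counted from the separated molecules and given in electronic energy, in the gas phase, at B3LYP-D3(BJ)/def2-SVP. For this step the calculation gives a barrier of 12.3 kcal/mol at B3LYP-D3(BJ)/def2-SVP in the gas phase, in electronic energy, above the separated molecules. The whole step comes out with a reaction energy of -35.5 kcal/mol at B3LYP-D3(BJ)/def2-SVP in the gas phase, in electronic energy, between the separate, relaxed molecules of the two sides.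

The basis set is the next thing to exchange, with the dispersion term kept in place. The computed step then carries a barrier of 11.7 kcal/mol at B3LYP-D3(BJ)/6-31G(d)//B3LYP-D3(BJ)/def2-SVP in the gas phase, in electronic energy, above the separated molecules. Beside it stands a reaction energy of -35.0 kcal/mol at B3LYP-D3(BJ)/6-31G(d)//B3LYP-D3(BJ)/def2-SVP in the gas phase, in electronic energy, between the separate, relaxed molecules of the two sides. Set against B3LYP-D3(BJ)/def2-SVP, B3LYP-D3(BJ)/6-31G(d)//B3LYP-D3(BJ)/def2-SVP moves the barrier, counted from the separated molecules, by 0.6 kcal/mol: the two values count as about the same; both barriers are in electronic energy in the gas phase.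

Now the dispersion term is taken away, and the basis set of the geometry returns. This step stands at a barrier of 20.3 kcal/mol at B3LYP/def2-SVP//B3LYP-D3(BJ)/def2-SVP in the gas phase, in electronic energy, above the separated molecules. Its companion is a reaction energy of -29.7 kcal/mol at B3LYP/def2-SVP//B3LYP-D3(BJ)/def2-SVP in the gas phase, in electronic energy, between the separate, relaxed molecules of the two sides. At B3LYP-D3(BJ)/def2-SVP, in electronic energy, the D3(BJ) dispersion term lowers the barrier, counted from the separated molecules, by 8.0 kcal/mol.

The other basis set comes next in this series. The calculation arrives at a barrier of 19.7 kcal/mol at B3LYP/6-31G(d)//B3LYP-D3(BJ)/def2-SVP in the gas phase, in electronic energy, above the separated molecules. The two sides of the step are then separated by a reaction energy of -29.3 kcal/mol at B3LYP/6-31G(d)//B3LYP-D3(BJ)/def2-SVP in the gas phase, in electronic energy, between the separate, relaxed molecules of the two sides. Set against B3LYP-D3(BJ)/def2-SVP, B3LYP/6-31G(d)//B3LYP-D3(BJ)/def2-SVP raises the barrier, counted from the separated molecules, by 7.4 kcal/mol; both barriers are in electronic energy in the gas phase.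

Two further levels remain, each with a functional of its own. One of them yields a barrier of 20.0 kcal/mol at M06-2X/def2-TZVP//B3LYP-D3(BJ)/def2-SVP in the gas phase, in electronic energy, above the separated molecules. For the whole step it yields a reaction energy of -35.1 kcal/mol at M06-2X/def2-TZVP//B3LYP-D3(BJ)/def2-SVP in the gas phase, in electronic energy, between the separate, relaxed molecules of the two sides. Set against B3LYP-D3(BJ)/def2-SVP, M06-2X/def2-TZVP//B3LYP-D3(BJ)/def2-SVP raises the barrier, counted from the separated molecules, by 7.7 kcal/mol; both barriers are in electronic energy in the gas phase.

The last level in the series yields a barrier of 19.7 kcal/mol at ωB97M-V/def2-TZVP//B3LYP-D3(BJ)/def2-SVP in the gas phase, in electronic energy, above the separated molecules. Its figure for the whole step is a reaction energy of -35.0 kcal/mol at ωB97M-V/def2-TZVP//B3LYP-D3(BJ)/def2-SVP in the gas phase, in electronic energy, between the separate, relaxed molecules of the two sides. Set against B3LYP-D3(BJ)/def2-SVP, ωB97M-V/def2-TZVP//B3LYP-D3(BJ)/def2-SVP raises the barrier, counted from the separated molecules, by 7.4 kcal/mol; both barriers are in electronic energy in the gas phase.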